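Which bonds change in the step `C[C:2]1=[C:7](Br)[O:6][C:8](=[O:3])[C:4]1=[O:5]>>C[C:2]([C:7](Br)=[O:6])=[C:4]=[O:5].[C-:8]#[O+:3]`, and what sits at its reacting atoms?

The step drawn here, read from left to right, is a loss of carbon monoxide from a furan-2,3-dione to an alpha-oxoketene.

Bromine sits on C7 and a methyl group on C2, with a double bond C2-C7 between them; C4 carries the carbonyl oxygen O5 and C8 the carbonyl oxygen O3. The reactant is a five-membered ring of C2, C7, O6, C8 and C4, with O6 as its one oxygen. Two bonds break, O6-C8 and C8-C4, and C8 leaves with O3 as carbon monoxide, where C8-O3 is drawn triple, with a formal negative charge on C8 and a formal positive charge on O3. In the alpha-oxoketene the ring is open: O6-C7 rises to a double bond, C2-C7 drops to a single bond, and C4-C2 rises to a double bond.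

The structures are the gas-phase ones throughout, and a solvent model is laid on them in single-point calculations; the zero of every barrier is the reactant at its lowest located minimum; the level is B3LYP-D3(BJ)/def2-SVP throughout, and the kind of energy is electronic. This step has a barrier of 21.6 kcal/mol in the gas phase and one of 23.7 kcal/mol in a conductor-like polarizable continuum model of acetonitrile; the shift with the change of medium is +2.1 kcal/mol. Taking the 368 counted steps of the class together, this change of medium moves the barrier by +3.1 kcal/mol in the median; +1.8 kcal/mol to +3.7 kcal/mol covers eight of ten steps; this step is one of the counted; it lies within that span. Should a further step of the class come up, the estimate of the barrier in the conductor-like model of acetonitrile is the value in the gas phase plus 3.1 kcal/mol, plus or minus 1.3 kcal/mol, the span's greatest distance from the median; no error of a continuum model is in that margin, only the spread of the shift. Worked through for this step, 21.6 kcal/mol plus 3.1 kcal/mol equals 24.7 kcal/mol, beside 23.7 kcal/mol computed in the conductor-like model of acetonitrile; the gap, 1.0 kcal/mol, lies inside the margin; without the 3.1 kcal/mol of the rule the gap is 2.1 kcal/mol.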